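Start with what the forecaster could see, and what it could not. It had the two drawn molecules, the list of bonds that change, and the question asked of it. It had no energy, no length and no bond order from any calculation. You are in the same position for the next few minutes, so look at the structures with me.

The whole step is `F[C:8]([CH:3]=[CH2:6])=[CH2:2].C1CC1[CH:7]=[O:9]>>F[C:8]1=[CH:3][CH2:6][O:9][C@H:7](C2CC2)[CH2:2]1`. To fix the names, partner A is `[CH2:6]=[CH:3][C:8](=[CH2:2])F`, which bears C2, C3, C6 and C8, and partner B is `[O:9]=[CH:7]C1CC1`, which bears C7 and O9. In partner A the carbon chain runs C2, C8, C3, C6, with a double bond at either end and the fluorine on C8. In partner B the cyclopropyl ring hangs on C7, which is doubly bonded to O9. What has to happen? C2-C7 forms and C6-O9 forms, and the product `F[C:8]1=[CH:3][CH2:6][O:9][C@H:7](C2CC2)[CH2:2]1` holds a ring of six atoms with one oxygen in it. Inside that ring C2-C8 drops to a single bond, C3-C6 drops to a single bond, C7-O9 drops to a single bond, and C8-C3 rises to a double bond.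

Now the reasoning from the structures alone. The forecaster reasoned that an aldehyde without any acid to activate its carbonyl group would be a reluctant partner for a diene. It thought that the cyclopropyl group would help little, and it thought that a fluorine on an inner carbon of the diene would polarise the chain ends only slightly. A barrier above that of an all-carbon ring closure of the same kind was therefore expected. On the geometry, the forecaster argued that C7 would be the electrophilic end of the carbonyl group and that C2 would be the more nucleophilic end of the diene. The carbon-carbon contact should then be the tighter one at the saddle point. The forecaster pictured the carbon-oxygen contact as clearly longer, since oxygen was expected to bond only once charge had reached it. Weighing a demanding climb against a strongly energy-releasing ring closure, the forecaster judged that the transition state would be central.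

So much for the expectation; next comes the calculation, and geometry comes before energy. How many stages does the path have? In the calculation the path runs in one stage, and the reacting atoms form a ring of six atoms at an endo saddle point. How close are the two carbon atoms there? The optimised structure has C2-C7 at 2.04 Å at the transition state. On that distance, the forecast of 2.05 Å for C2-C7 is 0.01 Å longer than the calculated value and counts as a hit. And the contact to oxygen? It comes out as C6-O9 at 2.01 Å. The forecast of 2.35 Å for C6-O9 is 0.34 Å longer than the calculated value.

Lengths are one way to look at a saddle point; bond orders are another. A word on definitions: the bond orders are of Wiberg's kind, in the IAO basis and the charges are IAO charges, at B3LYP-D3(BJ)/def2-SVP. For the two new bonds, the bond order of C6-O9 at the transition state, 0.38, is smaller than that of C2-C7, 0.48. Measured against the product, C2-C7 has covered 49% of the way to its product bond order at the transition state, and C6-O9 has covered 38% of the way to its product bond order. You also get a single figure for the pair: on average the two forming bonds stand at 43% of their change in bond order. As to where on the path this saddle point lies, the blind forecast that the transition state would be central holds: this is a central transition state.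

That leaves the energy. The convention has to be stated once: unless something else is named, an energy here is an electronic energy at ωB97M-V/def2-TZVP on geometries from B3LYP-D3(BJ)/def2-SVP in the gas phase, and a barrier is counted from the separated molecules. What does it cost to bring the two molecules into shape? By the computed partition, the 27.8 kcal/mol of electronic energy to distort partner A, the 16.1 kcal/mol of electronic energy to distort partner B and the electronic interaction energy of -21.3 kcal/mol between them add up to the barrier of 22.6 kcal/mol in electronic energy above the separated molecules at B3LYP-D3(BJ)/def2-SVP in the gas phase. How high is the climb with the better energy on the same geometry? The calculation finds a 27.0 kcal/mol barrier in electronic energy above the separated molecules at ωB97M-V/def2-TZVP//B3LYP-D3(BJ)/def2-SVP in the gas phase. For this last item, the blind forecast of 28.0 kcal/mol for the barrier in electronic energy above the separated molecules at ωB97M-V/def2-TZVP//B3LYP-D3(BJ)/def2-SVP in the gas phase lies 1.0 kcal/mol over the calculated value and counts as a hit.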